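How much does it cost to turn a neutral ring nitrogen into a cation? Here is the case on the board: `N(C)c1c(c2[n:7]ccc(n2n1)-c1ccccc1)C(N)=O.[CH3:5][Cl:4]>>NC(c1c(NC)nn2c1[n+:7]([CH3:5])ccc2-c1ccccc1)=O.[Cl-:4]`.

Start with what you can read off the drawing. The substrate is a five-membered ring fused to a six-membered ring. N7 belongs to the ring that bears the phenyl group, is bonded to two ring carbons and carries no hydrogen. What lies near it? One neighbour is a fusion carbon. The next carbon along, in the other ring, carries the primary amide group, and the methylamino group stands beyond that.

Which bonds change? N7-C5 forms and C5-Cl4 breaks, which leaves a formal positive charge on N7 and a chloride ion. The step is a displacement of halide from an alkyl halide by the ring nitrogen of a pyridine-type ring.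

Now the transition state. How long are the two bonds there, and how straight is the line through the three reacting atoms? The calculation finds lengths of 1.90 Å for N7-C5 and 2.33 Å for C5-Cl4 in the transition structure, with an angle N7-C5-Cl4 of 173° in the transition state. Set that beside the two drawn sides: the chloromethane has C5-Cl4 at 1.78 Å at the path's reactant end, and the methylated product has an N7-C5 length of 1.46 Å at the end of the path.

How much bonding does each link show at the transition state? Note first that GFN2-xTB provided the Wiberg bond orders and the charges. The optimised structure has N7-C5 with a bond order of 0.44 at the saddle and C5-Cl4 with a bond order of 0.47. Which partner gives electrons? In the calculation, the substrate has given up charge at the transition state and the chloromethane has taken up charge at the transition state.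

Back to the cost, then. The neural network potential OrbMol v2 gave both geometries and energies. For the energy, energies are gas-phase free energy (low modes after Grimme, at 298 K and 1 atm), counted from the complex of the two partners, unless said otherwise. Here the substrate and the chloromethane face a 45.3 kcal/mol barrier. The path was traced from one initial conformer. The potential was fitted to ωB97M-V in def2-TZVPD.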